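`NC(=O)[C@H:8]1[CH:2]=[CH:6][CH2:4]1`

A primary amide group stands on C8 in the reaction as drawn, and the other three reacting atoms bear no substituent other than hydrogen: `NC(=O)[C@H:8]1[CH:2]=[CH:6][CH2:4]1>>NC(=O)/[CH:8]=[CH:2]\[CH:6]=[CH2:4]`. The step drawn here, read from left to right, is an electrocyclic ring opening of a cyclobutene. The reactant has a four-membered carbon ring made up of C8, C2, C6 and C4. C8 is the one substituted ring atom: it holds the carbonyl carbon of the amide group, one hydrogen, and ring bonds to C2 and C4, and it is drawn as a stereocentre with a defined configuration. C2 and C6 are the two alkene carbons of the ring, joined by a double bond, and each bears one hydrogen. C2 is the direct neighbour of C8, and the amide group therefore stands on the allylic ring carbon at that end of the double bond. C4 is a methylene carbon bonded to C6 and C8. The carbonyl oxygen and the amino nitrogen of the amide group belong to none of the bonds that change. One ring bond is lost: C8-C4 breaks. No new sigma bond appears between the labelled atoms. Three bonds change their order: C8-C2 rises to a double bond, C6-C4 rises to a double bond, and C2-C6 drops to a single bond. The product is an open chain with the amide group at one end and a methylene end, C4, at the other. C8 now bears the amide group and one hydrogen and is no longer a stereocentre, and its new double bond to C2 is drawn cis, with the amide group and C6 on the same side. In this class one molecule passes through the saddle point; level, geometries and harmonic frequencies: B3LYP-D3(BJ)/def2-SVP, gas phase; both barriers count from the reactant at its lowest located minimum. Added here is the change in zero-point energy, the energy that a molecule's vibrations keep even at absolute zero. The barrier goes from 33.8 kcal/mol in electronic energy to 31.9 kcal/mol with zero-point energy: by -1.9 kcal/mol. Over 208 counted reactions of the class: a median of -1.8 kcal/mol, -2.1 kcal/mol to -1.6 kcal/mol for four in five. What to try on a further reaction of the class: take off 1.8 kcal/mol, allow a margin of 0.3 kcal/mol; at least four cases in five stayed inside that. What the median correction gives here, 32.0 kcal/mol, misses the computed 31.9 kcal/mol by 0.1 kcal/mol: inside the margin.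

How often such an estimate holds was counted on some computed cases of the class; for further cases it may hold less often.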